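`O=[C:4]1[CH2:3][C@:8](c2ccccc2)(c2ccccc2F)[O:6]1>>O=[C:4]=[O:6].Fc1ccccc1[C:8](c1ccccc1)=[CH2:3]`

`O=[C:4]1[CH2:3][C@:8](c2ccccc2)(C2CCC2)[O:6]1>>O=[C:4]=[O:6].c1ccc([C:8](C2CCC2)=[CH2:3])cc1`

The two reactions drawn here belong to one class: read from left to right, each is a loss of carbon dioxide from a beta-lactone ([2+2] cycloreversion to an alkene).

One change separates the two structures: the group on C8. In the 2-fluorophenyl member it is a phenyl ring with a fluorine on the ring carbon next to the point of attachment; in the cyclobutyl member it is a saturated ring of four carbons, attached through one of them. Everything else in the drawings is shared, including the plain phenyl group that C8 carries in both. Each reactant has a four-membered ring at its core, and one ring carbon bears a carbonyl oxygen outside the ring. Going round it, for later reference: C4 is the carbonyl carbon, C3 the methylene carbon, C8 the carbon with the phenyl group and the changed group, and O6 the ring oxygen, bonded back to C4. C8 is a stereocentre as drawn. Two ring bonds break, C3-C4 and C8-O6. No bond forms between atoms that were apart. C3-C8 rises to a double bond, and O6-C4 rises to a double bond. Note: C8 is itself a reacting atom. The changed group sits directly on it. The products are carbon dioxide, built from C4, O6 and the carbonyl oxygen, and an alkene with its methylene end at C3. In that alkene C8 holds the phenyl group and the changed group, and it is no longer a stereocentre.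

Both kinds of energy rest on the geometries computed at B3LYP-D3(BJ)/def2-SVP, and the harmonic frequencies are computed there too; the numbers compared are barriers at B3LYP-D3(BJ)/def2-SVP in the gas phase; at 1.0 kcal/mol or less a gap counts as too close to call; both members' barriers are counted from the reactant at its lowest located minimum; zero-point-corrected means that the zero-point energy of the harmonic vibrations is added to the electronic energy.

The 2-fluorophenyl member's barrier stands at 29.7 kcal/mol and the cyclobutyl member's at 32.0 kcal/mol in electronic energy; the gap is 2.3 kcal/mol, and the lower barrier is the 2-fluorophenyl member's.

The barriers in the zero-point-corrected energy are 27.7 kcal/mol for the 2-fluorophenyl member and 29.9 kcal/mol for the cyclobutyl member; the gap is 2.2 kcal/mol, and the lower barrier is the 2-fluorophenyl member's.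

With the change of the kind of energy the 2-fluorophenyl member's barrier moves by -2.0 kcal/mol and the cyclobutyl member's by -2.1 kcal/mol; taken as the cyclobutyl member's barrier less the 2-fluorophenyl member's, the gap is +2.3 kcal/mol in electronic energy and +2.2 kcal/mol in the zero-point-corrected energy, a move of 0.1 kcal/mol.

Taking the counted pairs of the class together, 196 pairs of 106 reactions, a barrier's move has a median size of 2.5 kcal/mol, a gap's move one of 0.2 kcal/mol, and eight of ten gaps move by no more than 0.3 kcal/mol; of the 151 pairs whose gap is called in electronic energy, the order in the zero-point-corrected energy is the same in 145, the reverse in none and too close to call in 6; this pair is one of those counted.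

For a further pair of this class, the gap in the zero-point-corrected energy is estimated as the gap in electronic energy, plus or minus 0.3 kcal/mol in eight cases of ten; a single barrier is another matter: its median move, 2.5 kcal/mol, is at least twice the gap's, 0.2 kcal/mol; none of these numbers says how accurate the harmonic treatment is.

The gap of this pair moves by 0.1 kcal/mol, which lies within the 0.3 kcal/mol that covers eight cases of ten; and the order stands: the lower barrier is the 2-fluorophenyl member's in electronic energy and in the zero-point-corrected energy.

How often such an estimate holds was counted on some computed cases of the class; for further cases it may hold less often.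

On the same geometries the more reliable ωB97M-V/def2-TZVP gives electronic barriers of 36.8 kcal/mol for the 2-fluorophenyl member and 37.8 kcal/mol for the cyclobutyl member. By those values the two barriers are too close to rank. With zero-point energy, by the same corrections as above, they become 34.8 kcal/mol for the 2-fluorophenyl member and 35.7 kcal/mol for the cyclobutyl member, so there the two barriers are too close to rank.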